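Bonds to make and break, read off `C=[C:2]([OH:9])[C:1](C)=[CH2:7]>>C=[C:2]=[C:1](C)[CH2:7][OH:9]`: C7-O9 has to be made, O9-C2 has to be broken. What changes in this step is this: a carbon-oxygen bond forms, a carbon-oxygen bond breaks, a carbon-carbon single bond becomes a double bond and a carbon-carbon double bond becomes a single bond; the class of this step holds steps that start from one molecule, taken from two public data sets and computed anew, that share one pattern of such changes with it. Of a structure only the changing bonds, and which of them have an atom in common, decide on membership; 10 non-hydrogen atoms is the largest member's size.

Now the drawing, slowly. The reactant, `[CH2:7]=[C:1](C)[C:2](=C)[OH:9]`, is a neutral open chain of four carbons with a methyl branch, a conjugated diene and an enol in one molecule: five carbons and one oxygen. C2 carries the hydroxyl group, which is O9 with its hydrogen, and a methylene end by a double bond; its remaining bond runs to C1. C1 carries a methyl group and is double-bonded to C7, the second methylene end, with two hydrogens on it. Neither C2 nor C1 has a hydrogen. In the drawing O9 is three bonds from C7, through C2 and C1. At the saddle point O9, C2, C1 and C7 form a ring of four atoms. C7-C1 drops to a single bond and C1-C2 rises to a double bond. New in the product, `C=[C:2]=[C:1](C)[CH2:7][OH:9]`, an isomer of the reactant, is the allene unit: C2 is double-bonded to C1 and to its methylene end, and C7 now carries the hydroxyl group as a methylene attached to C1.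

Electronic energies in the gas phase, barriers from the minimum at the reactant end of the path; both levels on geometries from B3LYP-D3(BJ)/def2-SVP. At M06-2X/def2-TZVP this step's barrier is 86.0 kcal/mol, at ωB97M-V/def2-TZVP 83.1 kcal/mol: a move by -2.9 kcal/mol. For that change the class's median is -3.6 kcal/mol over 302 steps computed alike; eight of ten lie between -4.7 kcal/mol and -2.9 kcal/mol; this step lies at the upper edge of that span. Take the barrier at M06-2X/def2-TZVP of a next step computed alike and add the median of its class; the barrier at ωB97M-V/def2-TZVP should lie within 1.1 kcal/mol of that: the sum lay that near in eight of ten or more of the steps counted. Taken as it is, this step's barrier at M06-2X/def2-TZVP misses the one at ωB97M-V/def2-TZVP by 2.9 kcal/mol; with the median added the sum reads 82.4 kcal/mol and misses by 0.7 kcal/mol: within the allowance. This step is one of the 302 steps counted.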